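`[RhH2+:1]<-1<-2(<-[OH]C)(<-[CH:4](=[CH2:5]2)Cn2c(S)nnc2-c2ccccc2O)<-[P:2](c2ccccc2)(c2ccccc2)CC[P:6]1(c1ccccc1)c1ccccc1>>[RhH+:1]<-1(<-[OH]C)(<-[P:2](c2ccccc2)(c2ccccc2)CC[P:6]1(c1ccccc1)c1ccccc1)[C@@H:4]([CH3:5])Cn1c(nnc1S)-c1ccccc1O`

We put this structure on the board and begin at the hydroxyphenyl ring. From there we step onto the triazole ring, which carries a thiol, and leave it through a methylene group that leads us to C4-C5, the alkene lying side-on at the metal, with C5 at its open end. On reaching Rh1 we count H1, another hydride, and the phosphorus atoms P2 and P6, joined through an ethane bridge. In the starting complex Rh1 carries bis(diphenylphosphino)ethane and methanol. The source of structures and energies is the neural network potential OrbMol v2. The complex holds one positive charge in all, and no counterion was included. What happens here is a hydride shift from a cationic rhodium dihydride to the end carbon of a bound alkene. C5-H1 forms, and Rh1-H1 and Rh1-C5 pass into an agostic contact. At the end H1 and C5 are held by Rh1 in an agostic contact, which the drawing does not show.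

The forecaster, handed a note on the starting form, the drawing and the kind of step and no number, took Rh1 for a trivalent centre whose hydrides sat under strong donors, with the tight chelate probably placing at least one hydride opposite a phosphorus and leaving that bond ready to migrate. It reasoned that the aligned alkene needed little reorganisation, that H1 only had to slide onto C5 through a compact bridged arrangement, and that a weak, poorly back-bonded alkene on an electron-poor cation cost little to give up, all of which pointed to a low barrier. It added a little for the metal landing on substituted C4, where the triazolylmethyl arm lay beside the phenyl groups on phosphorus. For the energy change it weighed a new carbon-hydrogen bond and a metal-carbon bond against the lost metal-hydrogen bond and alkene donation, a balance that favoured the product. It then discounted that gain, as the product was an alkyl hydride with an open site, only partly repaid in the gas phase by an agostic contact or a nearby triazole nitrogen, and it settled on a mildly downhill step. It placed the saddle early to central, with the metal-hydrogen bond stretching only moderately as hydrogen stayed bridged to the metal.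

Now we turn to the calculation. The alkene starts lined up with the bond from Rh1 to H1, so no turn is in the barrier. How tall is the hill? OrbMol v2 imitates ωB97M-V/def2-TZVPD, and a small network taught at that level on similar steps corrected its electronic energies. Zero-point energy is missing from the electronic energies, while a hydrogen moves in this step. Counting starts at the first minimum, in gas-phase electronic energy. We land on an activation barrier of 3.6 kcal/mol. A single starting conformer stands behind the barrier. One arrangement of the ligands was computed. For the barrier the guess stood at 8.0 kcal/mol, 4.4 kcal/mol too high. Where does the step end? The step ends 2.5 kcal/mol below its start. The guess of -4.0 kcal/mol for the end minus the start turned out 1.5 kcal/mol too low.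

We now follow the atoms along the path, starting with H1. At the outset Rh1-H1 is 1.58 Å, at the top 1.63 Å, at the finish 1.88 Å. The forecast of 1.65 Å for Rh1-H1 in the transition state came out 0.02 Å too long. Rh1-C5 is 2.26 Å at the outset, 2.24 Å at the top and 2.34 Å at the finish. C5-H1 is 1.18 Å at the finish. The saddle-point length of C5-H1 is left out, as the method fixes it less well. What happens to the old alkene? C4-C5 comes to 1.42 Å at the top, against 1.38 Å at the outset and 1.50 Å at the finish. At the top Rh1-C4 is 2.13 Å, at the finish 2.05 Å. The angle C4-Rh1-H1 reads about 85° at the top, against about 105° at the outset and 69° at the finish. Last, we check the chelate. Rh1-P2 comes to 2.32 Å at the top, against 2.37 Å at the outset and 2.22 Å at the finish. Rh1-P6 moves from 2.27 Å at the outset to 2.32 Å at the top and to 2.36 Å at the finish.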